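In `C[NH:1][C:9](=[O:6])[CH2:3][C:4]#N` the nitrogen N1 carries a methyl group and a hydrogen and is bonded to the carbonyl carbon C9. C9 bears the oxygen O6 and is joined on its other side to the methylene carbon C3. C3 in turn holds the cyano group through its carbon C4. So the amide nitrogen and the cyano carbon sit at the two ends of a short chain, N1, C9, C3, C4.

What has to happen for the products `[CH2:3]=[C:9]=[O:6]` and `C[NH:1][C:4]#N` to come out of this chain? The cyano group has to change its partner. N1-C4 forms, C3-C4 breaks and N1-C9 breaks. What stays of the middle is C3, C9 and O6, and C3-C9 rises to a double bond. The methyl group and the hydrogen stay on N1, and the nitrogen of the cyano group stays on C4.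

Which atoms close up at the saddle point? N1, C9, C3 and C4 form a ring of four reacting atoms there, and O6 stands outside that ring on C9.

How high is the barrier of such a step, and how does the number depend on the level at which it is evaluated? A convention is needed for that: what follows is electronic energy at B3LYP-D3(BJ)/def2-SVP in the gas phase wherever nothing else is named, with each barrier counted from the minimum at the reactant end of the path. The saddle point and the minima on both sides were optimised at this level, and each of the other levels is a single point on those geometries.

What does the dispersion term contribute within the geometry's own level? In the calculation, at B3LYP-D3(BJ)/def2-SVP, in electronic energy, the D3(BJ) dispersion term lowers the barrier, counted from the minimum at the reactant end of the path, by 1.2 kcal/mol.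

What does the step to another level with another basis set do? For one of them, in electronic energy in the gas phase, the change from B3LYP-D3(BJ)/def2-SVP to M06-2X/def2-TZVP//B3LYP-D3(BJ)/def2-SVP raises the barrier, counted from the minimum at the reactant end of the path, by 2.3 kcal/mol.

And for the remaining level? There, in electronic energy in the gas phase, the change from B3LYP-D3(BJ)/def2-SVP to ωB97M-V/def2-TZVP//B3LYP-D3(BJ)/def2-SVP raises the barrier, counted from the minimum at the reactant end of the path, by 2.3 kcal/mol.

Where do the barriers themselves stand, level by level? Computed in this way, on the geometries optimised at B3LYP-D3(BJ)/def2-SVP, the saddle point's and those of the minima on both sides, the barrier in electronic energy above the minimum at the reactant end of the path in the gas phase comes to 87.6 kcal/mol at B3LYP-D3(BJ)/def2-SVP, 88.8 kcal/mol at B3LYP/def2-SVP, 89.9 kcal/mol at M06-2X/def2-TZVP and 89.9 kcal/mol at ωB97M-V/def2-TZVP.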